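`NC(=O)[CH2:1][CH2:4][CH2:8][OH:9]`

Start at the two ends of the chain: you find the amide group on C1 and the hydroxyl group on C8, and the step as drawn is `NC(=O)[CH2:1][CH2:4][CH2:8][OH:9]>>[O:9]=[CH2:8].[H][H].NC(=O)[CH:1]=[CH2:4]`. In this step a hydrogen-hydrogen bond forms, a carbon-carbon bond breaks, a carbon-hydrogen bond breaks, a hydrogen-oxygen bond breaks, a carbon-carbon single bond becomes a double bond and a carbon-oxygen single bond becomes a double bond; the steps of its class, steps that start from one molecule, taken from two public data sets and computed anew, all share this pattern of bonds between the same elements. In the steps of one class the same bonds change and the same ones share an atom; the members have at most 8 non-hydrogen atoms. What is the reactant? It is `NC(=O)[CH2:1][CH2:4][CH2:8][OH:9]`, an open-chain hydroxy amide. C1 carries H1, one further hydrogen and the amide carbon. C4 is a methylene joined to C1 and C8. C8 is a further methylene, and it bears O9, which carries H9. Which bonds break? Three of them: C1-H1, C4-C8 and O9-H9. And which bond forms? Just one, H1-H9, and it joins the two departing hydrogens into dihydrogen, `[H][H]`. At the saddle point the reacting atoms form a ring of six atoms: H1, C1, C4, C8, O9 and H9. What is new on the product side? C1-C4 rises to a double bond, and C8-O9 rises to a double bond. You now have acrylamide, `[CH2:4]=[CH:1]C(N)=O`, where C1 bears the amide carbon and one hydrogen and C4 is a methylene end. Beside it stands formaldehyde, `[CH2:8]=[O:9]`, with C8 bearing two hydrogens and O9 bearing none. Electronic energies in the gas phase, barriers from the minimum at the reactant end of the path; both levels on geometries from B3LYP-D3(BJ)/def2-SVP. This step's barrier is 90.4 kcal/mol at M06-2X/def2-TZVP and 90.7 kcal/mol at ωB97M-V/def2-TZVP: it moves by +0.3 kcal/mol. For that change the class's median is +0.2 kcal/mol over 42 steps computed alike; eight of ten lie between -1.0 kcal/mol and +0.6 kcal/mol; this step lies inside that span. In the median the class hardly moves, by +0.2 kcal/mol: what matters is the allowance; for a next step of this class computed alike, add the class's median to its barrier at M06-2X/def2-TZVP and allow 1.2 kcal/mol either way for the barrier at ωB97M-V/def2-TZVP: in the class itself that held for eight of ten or more of the steps. If nothing is added, this step's barrier at M06-2X/def2-TZVP is 0.3 kcal/mol off the one at ωB97M-V/def2-TZVP; with the median added the sum reads 90.6 kcal/mol and misses by 0.1 kcal/mol: within the allowance. This step is itself among the 42 steps counted.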